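Which bonds have to be made and broken when you read `C[Si](C)(C)[C:6]1=[CH:9][C@@H:5](C)[S:1](=O)(=O)[CH2:7]1>>C[Si](C)(C)[C:6](/[CH:9]=[CH:5]/C)=[CH2:7].O=[S:1]=O`? As drawn, from left to right, this step is a cheletropic loss of sulfur dioxide from a 3-sulfolene to a diene. Start at S1, which carries two oxygens and sits in a five-membered ring that runs S1, C5, C9, C6, C7. What has to go? C5-S1 breaks and C7-S1 breaks, and S1 leaves with both of its oxygens as sulfur dioxide. What has to be made among the carbons? C5-C9 rises to a double bond, C6-C7 rises to a double bond, and C9-C6, the double bond of the ring, drops to a single bond. And what sits at the reacting atoms? C5 is a stereocentre with a methyl group and one hydrogen, and C7 is a methylene with two hydrogens. C6 carries the trimethylsilyl group, and C9 carries one hydrogen. In the diene `[CH2:7]=[C:6](/[CH:9]=[CH:5]/C)[Si](C)(C)C`, C7 is the methylene end, and the methyl group on C5 stands trans to C6 across C5-C9.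

Barriers are told in electronic energy, at B3LYP-D3(BJ)/def2-SVP; barriers are heights above the reactant at its lowest located minimum; the structures are the gas-phase ones throughout, and a solvent model is laid on them in single-point calculations. This step's barrier is 18.8 kcal/mol in the gas phase and 19.6 kcal/mol in a conductor-like polarizable continuum model of toluene; that makes a shift of +0.8 kcal/mol. Across the 494 steps counted in this class, a median shift of +0.7 kcal/mol is found, and a span of +0.1 kcal/mol to +1.2 kcal/mol for eight of ten; this step belongs to those counted and lies within that span. With a further step of the class in view, add 0.7 kcal/mol to the value in the gas phase, and the result estimates that step's barrier in the conductor-like model of toluene, in most cases within 0.6 kcal/mol, the span's greatest distance from the median; that margin is on the change of medium alone; the margin of this class is larger than half of its median shift (0.6 kcal/mol against 0.7 kcal/mol): in eight of ten counted steps the barrier shifts the same way, by +0.1 kcal/mol at one end and +1.2 kcal/mol at the other. This step's barrier by the rule is 18.8 kcal/mol plus 0.7 kcal/mol, which is 19.5 kcal/mol, while the conductor-like model of toluene gives 19.6 kcal/mol; the gap, 0.1 kcal/mol, lies inside the margin; had nothing been added, 0.8 kcal/mol would lie between the two.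

How often such an estimate holds was counted on some computed cases of the class; for further cases it may hold less often.

This step's gas-phase barrier is better taken from ωB97M-V/def2-TZVP, which on the same geometries gives 33.2 kcal/mol.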